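`Br[C:8]#[N+:3][O-:5].C[C:9](C)=[N:2]CC#N`

The bonds to be made or changed are named by the labels C8, N2, O5, N3 and C9 in the reaction as drawn: `Br[C:8]#[N+:3][O-:5].C[C:9](C)=[N:2]CC#N>>C[C:9]1(C)[O:5][N:3]=[C:8](Br)[N:2]1CC#N`. As drawn, from left to right, this step is a 1,3-dipolar cycloaddition of a nitrile oxide to an imine. In the nitrile oxide, the atoms C8, N3 and O5 form an unbranched chain. C8 carries bromine and is triply bonded to N3, N3 bears the formal positive charge, and O5, singly bonded to N3, bears the formal negative charge. The imine has its double bond between N2 and C9. C9 carries two methyl groups, and N2 carries a cyanomethyl group, whose methylene carbon links N2 to the cyano group. The product side holds one neutral molecule with a ring of five atoms: C9, O5, N3, C8 and N2. C8-N2 and O5-C9 are the new bonds. C8-N3 is a double bond in the product, and N2-C9 drops to a single bond. Neither N3 nor O5 has a formal charge on this side. C8 has bromine, N3 and N2 as its three neighbours. C9 has four single bonds, to the two methyl groups, O5 and N2, and N2 has three, to C8, C9 and the methylene carbon. A reaction energy is the difference between the separate, relaxed molecules of the two sides; both levels are run on one set of geometries, from B3LYP-D3(BJ)/def2-SVP; electronic energies in the gas phase are used throughout. This step's reaction energy is -47.0 kcal/mol at B3LYP-D3(BJ)/def2-SVP and -51.7 kcal/mol at ωB97M-V/def2-TZVP, a shift of -4.7 kcal/mol. In this class, with 74 steps counted, the shift has its median at -4.7 kcal/mol; -6.1 kcal/mol to -3.9 kcal/mol holds eight of ten; this step, one of those counted, lies inside that span. On a further step of the class, the estimate of the reaction energy at ωB97M-V/def2-TZVP is the value at B3LYP-D3(BJ)/def2-SVP less 4.7 kcal/mol, usually to within 1.4 kcal/mol, as far as that span reaches from the median; what the margin covers is the shift's spread among the counted steps, not the error of either level. Worked on this step, -47.0 kcal/mol less 4.7 kcal/mol makes -51.7 kcal/mol: the value at ωB97M-V/def2-TZVP, to the tenth.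

How often such an estimate holds was counted on some computed cases of the class; for further cases it may hold less often.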